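The question is how high the barrier of the step `CC[C:7]([CH:5]=[CH2:6])=[CH2:4].C[C:9]([N+](=O)[O-])=[CH2:3]>>CC[C:7]1=[CH:5][CH2:6][C@:9](C)([N+](=O)[O-])[CH2:3][CH2:4]1` is, and how that number depends on the level of theory.

C9 carries a methyl group and a nitro group, and its double bond runs to C3, a bare methylene end. In the other molecule, C7 carries an ethyl group and is double-bonded to the methylene end C4, while its neighbour C5 is double-bonded to the methylene end C6. Two bonds form, C6-C9 and C4-C3, and a ring of six atoms closes. C5-C7 rises to a double bond, whereas C6-C5, C7-C4 and C9-C3 each drop to a single bond. As drawn, from left to right, this step is a Diels-Alder reaction.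

The forecaster reasoned that the nitro group would draw electron density out of the C9-C3 double bond. That should lower the barrier relative to an unactivated alkene. The forecaster expected the methyl group on C9 to work against this at the forming C6-C9 bond. The forecaster judged that the activation would outweigh this on balance. The forecaster expected the exchange of pi bonds for sigma bonds to release energy. It reasoned that the quaternary centre at C9 would cost a little and that the trisubstituted alkene would give some back.

For the numbers, energies are given in electronic energy at ωB97M-V/def2-TZVP//B3LYP-D3(BJ)/def2-SVP in the gas phase and a barrier is counted from the separated molecules, unless something else is named. The calculation finds a barrier that comes to 16.2 kcal/mol above the separated molecules, in electronic energy at ωB97M-V/def2-TZVP//B3LYP-D3(BJ)/def2-SVP in the gas phase. The blind forecast of 18.0 kcal/mol for the barrier in electronic energy above the separated molecules at ωB97M-V/def2-TZVP//B3LYP-D3(BJ)/def2-SVP in the gas phase came out 1.8 kcal/mol too high, which counts as a hit.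

The next question is what the method does to this number. Keeping the structures of the saddle point and of the minima on both sides as B3LYP-D3(BJ)/def2-SVP gave them, the barrier in electronic energy above the separated molecules in the gas phase is 8.4 kcal/mol at B3LYP-D3(BJ)/def2-SVP, 12.4 kcal/mol at B3LYP-D3(BJ)/def2-TZVP, 11.1 kcal/mol at M06-2X/6-31G(d), 16.8 kcal/mol at ωB97X-D/def2-TZVP and 16.2 kcal/mol at ωB97M-V/def2-TZVP. Each of these levels can also be set against the level that supplied the geometries. To begin with, going from B3LYP-D3(BJ)/def2-SVP to B3LYP-D3(BJ)/def2-TZVP//B3LYP-D3(BJ)/def2-SVP, in electronic energy in the gas phase, raises the barrier, counted from the separated molecules, by 4.0 kcal/mol. Next, going from B3LYP-D3(BJ)/def2-SVP to M06-2X/6-31G(d)//B3LYP-D3(BJ)/def2-SVP, in electronic energy in the gas phase, raises the barrier, counted from the separated molecules, by 2.7 kcal/mol. Finally, going from B3LYP-D3(BJ)/def2-SVP to ωB97X-D/def2-TZVP//B3LYP-D3(BJ)/def2-SVP, in electronic energy in the gas phase, raises the barrier, counted from the separated molecules, by 8.4 kcal/mol.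

The remaining question is where the step leads. The path ends with a reaction energy of -47.8 kcal/mol between the minima at the two ends of the path, in electronic energy at ωB97M-V/def2-TZVP//B3LYP-D3(BJ)/def2-SVP in the gas phase. The geometry's own level yields a reaction energy of -45.5 kcal/mol between the minima at the two ends of the path, in electronic energy at B3LYP-D3(BJ)/def2-SVP in the gas phase. The step shows a reaction energy of -50.6 kcal/mol between the separate, relaxed molecules of the two sides, in electronic energy at ωB97M-V/def2-TZVP//B3LYP-D3(BJ)/def2-SVP in the gas phase. The blind forecast of -40.0 kcal/mol for the reaction energy in electronic energy between the separate, relaxed molecules of the two sides at ωB97M-V/def2-TZVP//B3LYP-D3(BJ)/def2-SVP in the gas phase came out 10.6 kcal/mol too high.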